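`CC(C)/[CH:3]=[S+:7]/[O-:4].COC(=O)OC[C:5]#[CH:1]>>COC(=O)OC[C:5]1=[CH:1][C@H:3](C(C)C)[S:7][O:4]1`

`CC(C)/[CH:3]=[S+:7]/[O-:4].CC(=O)OCC[C:5]#[CH:1]>>CC(=O)OCC[C:5]1=[CH:1][C@H:3](C(C)C)[S:7][O:4]1`

The two reactions drawn here belong to one class: read from left to right, each is a 1,3-dipolar cycloaddition of a sulfine (a thiocarbonyl oxide) to an alkyne.

The single change between the two structures lies in the group on the methylene carbon bonded to C5 of the alkyne: a methoxycarbonyloxy group in the methoxycarbonyloxy member, an acetoxymethyl group in the acetoxymethyl member. This group stands next to a reacting atom, and none of its own atoms gains or loses a bond. In the methoxycarbonyloxy member, an oxygen links the methylene carbon to a carbonyl carbon that carries a methoxy group. In the acetoxymethyl member, a second methylene carbon comes between that carbon and the oxygen of an acetate ester. The sulfine is common to both reactions: C3 carries a hydrogen and an isopropyl group and is doubly bonded to S7, which has a formal positive charge and is bonded to O4, which has a formal negative charge. Each alkyne is terminal, with a hydrogen on C1. In both reactions, a new bond C3-C1 forms and a new bond O4-C5 forms. C3-S7 drops to a single bond, C1-C5 drops to a double bond, and no bond is drawn as breaking. Each product is an uncharged five-membered ring of C5, C1, C3, S7 and O4, with the isopropyl group on the stereocentre C3 and the member's side chain on C5.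

The energies in both media rest on the geometries optimised in the gas phase; for either member a barrier is the height above the separated molecules; a gap is called only where it is larger than 1.0 kcal/mol; every barrier below is an electronic energy at B3LYP-D3(BJ)/def2-SVP. The barriers in the gas phase are 7.6 kcal/mol for the methoxycarbonyloxy member and 7.0 kcal/mol for the acetoxymethyl member, a gap of 0.6 kcal/mol: too close to call. In a conductor-like polarizable continuum model of acetonitrile the barrier is 10.6 kcal/mol for the methoxycarbonyloxy member and 9.5 kcal/mol for the acetoxymethyl member; the gap is 1.1 kcal/mol, and the lower barrier is the acetoxymethyl member's. The methoxycarbonyloxy member's barrier moves by +3.0 kcal/mol from the gas phase to the conductor-like model of acetonitrile, the acetoxymethyl member's by +2.5 kcal/mol; the acetoxymethyl member's barrier less the methoxycarbonyloxy member's makes a gap of -0.6 kcal/mol before the change and of -1.1 kcal/mol after, a move of 0.5 kcal/mol. Taking the counted pairs of the class together, 562 pairs of 457 reactions, a barrier's move has a median size of 3.0 kcal/mol, a gap's move one of 0.4 kcal/mol, and eight of ten gaps move by no more than 1.0 kcal/mol; of the 276 pairs whose gap is called in the gas phase, the order in the conductor-like model of acetonitrile is the same in 221, the reverse in 1 and too close to call in 54; this pair is one of those counted. As for a further pair of this class, the gap in the conductor-like model of acetonitrile is estimated as the gap in the gas phase, plus or minus 1.0 kcal/mol in eight cases of ten; a barrier by itself moves by 3.0 kcal/mol in the median, at least twice as far as a gap (0.4 kcal/mol); what is counted is what the change of medium does to a pair's gap, not the error of the continuum model. With 0.5 kcal/mol, the move of this pair's gap lies within the allowance of 1.0 kcal/mol; too close to call in the gas phase, the pair's order is called in the conductor-like model of acetonitrile: the acetoxymethyl member has the lower barrier.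

How often such an estimate holds was counted on some computed cases of the class; for further cases it may hold less often.

Oxidised sulfur needs a larger basis than def2-SVP. Outside that comparison, on the same geometries, the more reliable ωB97M-V/def2-TZVP gives gas-phase barriers of 18.2 kcal/mol for the methoxycarbonyloxy member and 19.9 kcal/mol for the acetoxymethyl member. By those values the methoxycarbonyloxy member has the lower barrier. In acetonitrile, by the same solvent shifts as above, they become 21.2 kcal/mol for the methoxycarbonyloxy member and 22.4 kcal/mol for the acetoxymethyl member, so there the methoxycarbonyloxy member has the lower barrier, the reverse of the order found above.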